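The forecaster's first thought on seeing the structures: an alkoxide right beside an ammonium centre should be a very high-energy species. Here is the step as drawn, labels included: `[C@](c1c(O)cc([C@H](c2ccccc2)OC(CC(C)C)=O)[nH]c1=O)([O-:8])(OCC(F)(F)F)[NH2+:3]CCC.[nH:1]1[c:6](=[O:4])cccc1>>FC(F)(CO[C@]([OH:8])([NH:3]CCC)c1c([nH]c([C@@H](OC(=O)CC(C)C)c2ccccc2)cc1O)=O)F.[OH:4][c:6]1[n:1]cccc1`.

In kind, the step is a proton relay through 2-pyridone which converts a zwitterionic tetrahedral adduct into the neutral form.

Reading the labels in the substrate, N3 carries H3 and a formal positive charge, while O8 carries a formal negative charge. N3 and O8 hang on the same carbon, which also bears the trifluoroethoxy group and a substituted pyridone ring. In the pyridone, H1 sits on N1 and O4 is the oxygen on C6. Two bonds form, O8-H1 and H3-O4, and two break, N3-H3 and N1-H1. In the products the former H1 sits on O8 and the former H3 on O4, with the second product being `n1ccccc1O`.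

The forecaster reasoned that the trifluoroethoxy group and nearby contacts from the ring hydroxyl should tame that charge separation only in part. It reasoned that neutralising the adduct should be strongly downhill even after paying for the less favoured hydroxypyridine tautomer. It assumed that the two molecules would lie preorganised against each other, and it counted no penalty for bringing them together. The forecaster concluded that a step this exergonic should face only an easy climb. For the geometry the forecaster pictured a single concerted transfer of both protons that would be uneven. It argued that O8 should be the strongest base present, and it judged that H1 on N1 should be fairly acidic. The forecaster inferred that H1 should sit past the midpoint at the saddle point. It expected H1 to stay shared but close to O8, with N1-H1 clearly stretched.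

How high is the barrier? For all that comes next, barriers start from the minimum at the start of the path, as gas-phase free energy (1 atm, 298 K, low modes after Grimme), unless said otherwise; in that minimum the molecules lie together as a single complex. A neural network potential named OrbMol v2 gave the energies and geometries. The calculation gives this step a 7.0 kcal/mol barrier; the blind guess of 3.0 kcal/mol for the barrier ended up 4.0 kcal/mol too low. Next comes a 5.8 kcal/mol reaction energy, between the path's two minima, with the products together as one complex. At this level the step is uphill between those minima, so the guess that it would be strongly downhill did not hold. The barrier is that of one starting conformer.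

Now the geometry, with the bonds to the two protons as the things to look at. GFN2-xTB provided the Wiberg bond orders. Take H3 on N3. The structures show N3-H3 at 1.05 Å at the reactant end of the path and N3-H3 measuring 1.19 Å in the transition structure. On the O4 side of that proton they show H3-O4 of length 1.32 Å at the saddle and H3-O4 measuring 1.00 Å at the end of the path. Bond orders for this pair come to a bond order of 0.55 for N3-H3 at the saddle and a bond order of 0.33 for H3-O4. The pyridone's carbon-oxygen bond has a bond order of 1.33 for O4-C6.

Now H1. Its two bond orders are a bond order of 0.22 for N1-H1 and a bond order of 0.64 for O8-H1. On the N1 side the structures have N1-H1 at 1.03 Å at the reactant end and N1-H1 measuring 1.50 Å in the transition state. The guess of 1.30 Å for N1-H1 lay 0.20 Å too short. Across on O8, the optimised geometries give O8-H1 measuring 1.00 Å at the product end and O8-H1 measuring 1.07 Å at the transition state. The guess of 1.18 Å for O8-H1 turned out 0.11 Å too long. The potential stands in for ωB97M-V/def2-TZVPD. The energy of the saddle point was lowered by three tenths of a kcal/mol, a correction fitted to DFT on like steps.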